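`CC[N:4]=[N+:5]=[N-:8].C/[CH:6]=[CH:7]/[N+](=O)[O-]`

Let us begin with the ring of five atoms on the board: N4, N5, N8, C7 and C6. The step as drawn is `CC[N:4]=[N+:5]=[N-:8].C/[CH:6]=[CH:7]/[N+](=O)[O-]>>CC[N:4]1[N:5]=[N:8][C@H:7]([N+](=O)[O-])[C@H:6]1C`. The step drawn here, read from left to right, is a 1,3-dipolar cycloaddition of an azide to an alkene. On the left-hand side, N4 carries the ethyl group and stands at one end of the azide chain, N5 sits in the middle of that chain, and N8 is the terminal nitrogen. N5 carries the formal plus charge and N8 the formal minus charge. In the alkene, C6 carries the methyl group and C7 carries the nitro group. Two bonds form, N4-C6 and N8-C7, and they close the ring. We draw N4-N5 and C6-C7 as double bonds on the left, and each of them drops to a single bond on the right. In the ring as drawn on the right, N4 keeps its ethyl group, C6 its methyl group and C7 its nitro group, and the double bond stands between N5 and N8.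

We need to agree on our terms for the numbers. The setting, unless another is named: electronic energy, B3LYP-D3(BJ)/def2-SVP, the gas phase, with a barrier measured from the complex of the two partners. By bond order is meant the Wiberg bond order in the IAO basis, by charge the IAO charge.

Now we walk along the path from the reactant end, and the atoms to watch are the pairs N4 with C6 and N8 with C7. At 1% of the stretch of the path in which the bonds change, the electronic energy at B3LYP-D3(BJ)/def2-SVP in the gas phase is 6.4 kcal/mol above the complex of the two partners, with N4-C6 at 2.48 Å (bond order 0.07), N8-C7 at 2.72 Å (0.04).

With those four atoms in view, where does the transition state lie? The transition state comes at 45% of the stretch of the path in which the bonds change. How far has the pair N4-C6 and N8-C7 come in bond order at that point? At the transition state the two forming bonds stand, on average, at 36% of their change in bond order; under 40% counts as early and over 60% as late, so it is early; the per cent of the stretch measures something else, the place on the way. And how high does the path climb on the way to the ring of N4, N5, N8, C7 and C6? In the calculation, the climb to form N4-C6 and N8-C7 comes out as a barrier of 16.7 kcal/mol above the complex of the two partners, in electronic energy at B3LYP-D3(BJ)/def2-SVP in the gas phase. Beside it, for N4-C6 and N8-C7, the calculation places a barrier of 19.9 kcal/mol above the complex of the two partners, in electronic energy at ωB97M-V/def2-TZVP//B3LYP-D3(BJ)/def2-SVP in the gas phase. For N4-C6, N8-C7 and the other bonds of the ring, along the path the bonds change in one stage.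

We look once more at the pairs N4 with C6 and N8 with C7. At 49% of the stretch of the path in which the bonds change, the electronic energy at B3LYP-D3(BJ)/def2-SVP in the gas phase is 16.5 kcal/mol above the complex of the two partners, with N4-C6 at 1.97 Å (bond order 0.46), N8-C7 at 2.20 Å (0.35). The path goes on beyond the point at 49% of that stretch: the energy there is still 35.4 kcal/mol above the minimum at the product end of the path. The calculation gives a -18.9 kcal/mol reaction energy between the minima at the two ends of the path, in electronic energy at B3LYP-D3(BJ)/def2-SVP in the gas phase.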